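Question: what are the two sides of the step below, atom by atom, which bonds change between them, and what does the calculation give for it?

Answer: the groups on and beside the reacting atoms can be read off the drawn reaction, `CS[C:2](=[S:9])[O:1][c:3]1ccccc1-c1ccccc1>>CS[C:2]([S:9][c:3]1ccccc1-c1ccccc1)=[O:1]`. As drawn, from left to right, this step is a 1,3 shift of an aryl group from oxygen to sulfur in O-aryl thiono compounds.

On the left, C2 is the central carbon of a dithiocarbonate: it carries a methylthio group, a double bond to S9 and a single bond to O1. O1 links C2 to C3, a carbon of a benzene ring. The ring carbon next to C3 carries a phenyl group, which makes the aryl group a biphenyl unit. C3 bears no hydrogen, and its three partners are O1 and its two ring neighbours. S9 on the left has C2 as its only partner. The product is an isomer and also a dithiocarbonate, but here the aryl group is held through sulfur, and O1 is a carbonyl oxygen with C2 as its only partner. C3-S9 is the new bond on the product side, joining the sulfur to the ring carbon. C3-O1 is gone from that side. O1-C2 rises to a double bond, and C2-S9 drops to a single bond. Every atom on both sides is formally neutral.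

Reaction energies are differences between the reactant and the product, each at its lowest located minimum; all energies are electronic energies in the gas phase; the geometries come from B3LYP-D3(BJ)/def2-SVP and stay the same at both levels. From B3LYP-D3(BJ)/def2-SVP to ωB97M-V/def2-TZVP this step's reaction energy goes from -12.4 kcal/mol to -13.6 kcal/mol: a shift of -1.2 kcal/mol. In this class, with 253 steps counted, the shift has a median of -1.4 kcal/mol, eight of ten from -1.9 kcal/mol to -1.0 kcal/mol; this step is among those counted and lies inside that span. For a further step of this class, the class's rule gives that step's reaction energy at ωB97M-V/def2-TZVP as the one at B3LYP-D3(BJ)/def2-SVP less 1.4 kcal/mol; 0.5 kcal/mol is the margin, as far as that span reaches from the median; it is the shift's spread that the margin measures: how near either level comes to the true value is another matter. For this step the rule yields -12.4 kcal/mol less 1.4 kcal/mol, that is -13.8 kcal/mol; at ωB97M-V/def2-TZVP the calculation gives -13.6 kcal/mol; the two values lie 0.2 kcal/mol apart, inside the margin; if the 1.4 kcal/mol is left out, the gap comes to 1.2 kcal/mol.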